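Let us put the two partners on the board and simply read them. The nitrone is `CC(=O)/[CH:4]=[N+:7](/C)[O-:5]`: C4 carries an acetyl group and a hydrogen and is double-bonded to N7, N7 carries a methyl group and a formal positive charge, and O5 carries the formal negative charge and no other group. The alkyne is `CC(C)[C:1]#[C:6]C`: C1 carries an isopropyl group, C6 carries a methyl group, and a triple bond joins the two.

We see a fork at once, because the alkyne can lie over the nitrone in two ways. Path 1 is drawn as `CC(=O)/[CH:4]=[N+:7](/C)[O-:5].CC(C)[C:1]#[C:6]C>>CC(=O)[C@H:4]1[N:7](C)[O:5][C:1](C(C)C)=[C:6]1C`. Here C4-C6 forms and O5-C1 forms, and the isopropyl group ends up on the ring carbon bonded to O5. Path 2 is drawn as `CC(=O)/[CH:4]=[N+:7](/C)[O-:5].CC(C)[C:1]#[C:6]C>>CC(=O)[C@H:4]1[N:7](C)[O:5][C:6](C)=[C:1]1C(C)C`. Here C4-C1 forms and O5-C6 forms, and the isopropyl group ends up on the ring carbon bonded to C4. Either way the drawn product has a ring of five atoms, C4-N7 drops to a single bond, and C1-C6 drops from a triple to a double bond.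

What might one make of this fork from the drawings alone? The forecaster reasoned that the end at C4 would be the cramped one and the bare O5 the open one. The forecaster thought that the isopropyl-bearing C1 would sit more easily on O5 and that bringing it to C4 beside the acetyl group would give the more cramped transition state. The forecaster argued that the acetyl group would make the nitrone electron-poor and that the empty orbital of the nitrone would be largest at C4. It reasoned that the filled orbital of the alkyne would be larger at C6 and that this too would favour the C4-C6 bond. The forecaster judged that path 1 would have the lower barrier.

We need energies now, and unless something else is named, an energy here is an electronic energy at ωB97M-V/def2-TZVP on geometries from B3LYP-D3(BJ)/def2-SVP in the gas phase and a barrier is counted from the separated molecules. The blind forecast that path 1 would have the lower barrier does not hold: the barrier in electronic energy above the separated molecules at ωB97M-V/def2-TZVP//B3LYP-D3(BJ)/def2-SVP in the gas phase on path 1, 11.8 kcal/mol, and that on path 2, 11.7 kcal/mol, are about the same.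

Let us walk up to the two saddle points, where the reacting atoms form a ring of five atoms and the acetyl group is s-trans in both cases. We measure the two forming bonds in each optimised geometry. One structure has 2.21 Å for C4-C6 and 2.09 Å for O5-C1 at the transition state of path 1. Its rival has 2.21 Å for C4-C1 and 2.09 Å for O5-C6 at the transition state of path 2.

Bond orders go on the board next, and bond orders are Wiberg bond orders in the IAO basis, at B3LYP-D3(BJ)/def2-SVP. C4-C6 has made 33% of its change in bond order at the transition state of path 1, and O5-C1 has made 32% of its change in bond order. C4-C1 has made 33% of its change in bond order at the transition state of path 2, and O5-C6 has made 31% of its change in bond order.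

Now we set the two barriers next to each other: the barrier in electronic energy above the separated molecules at ωB97M-V/def2-TZVP//B3LYP-D3(BJ)/def2-SVP in the gas phase of path 2 and that of path 1 lie 0.1 kcal/mol apart, which counts as about the same. For the fork as a whole, path 2 and path 1 lie too close to name a winner.

What can we still ask of the two transition states? Do the two forming bonds keep pace on each path? At the transition state of path 1, C4-C6 and O5-C1 are about equally far along, and at the transition state of path 2, C4-C1 and O5-C6 are about equally far along. And where does each saddle point sit along its path? The transition state is early in both paths.

That leaves the two drawn rings, which carry the isopropyl group on different carbons. The reaction energy in electronic energy between the separate, relaxed molecules of the two sides at ωB97M-V/def2-TZVP//B3LYP-D3(BJ)/def2-SVP in the gas phase on path 1, -50.6 kcal/mol, and that on path 2, -50.1 kcal/mol, are about the same.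

One last line goes on the board for the level of the geometries: the barrier in electronic energy above the separated molecules at B3LYP-D3(BJ)/def2-SVP in the gas phase on path 1, 7.3 kcal/mol, and that on path 2, 7.6 kcal/mol, are about the same.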